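In `CC[N+:3](=[CH2:8])[O-:4].C/[N:7]=[CH:9]/CC(F)(F)F>>CC[N:3]1[CH2:8][N:7](C)[C@@H:9](CC(F)(F)F)[O:4]1`, the nitrone nitrogen N3 carries an ethyl group and the imine nitrogen N7 a methyl group, C8 is a methylene end with no substituent, and C9 bears one hydrogen and a trifluoroethyl group. The step drawn here, read from left to right, is a 1,3-dipolar cycloaddition of a nitrone to an imine. In the nitrone, C8 is double-bonded to N3 and N3 is single-bonded to O4. N3 bears the formal positive charge and O4 the formal negative charge, and the molecule as a whole is neutral. In the imine, N7 and C9 are joined by a double bond, and the methyl group on N7 and the trifluoroethyl group on C9 are drawn trans across it. The trifluoromethyl group is not attached to C9 directly: a methylene group stands between them. Neither reactant holds a ring. Two bonds form between the two molecules: C8-N7 joins the methylene end of the nitrone to the imine nitrogen, and O4-C9 joins the nitrone oxygen to the imine carbon. C8-N3 drops to a single bond, and N7-C9 drops to a single bond. No bond is drawn as breaking, and every atom of both reactants is found in the product. At the saddle point the reacting atoms form a ring of five atoms, of exo shape. The product is neutral and holds a new saturated ring of N3, C8, N7, C9 and O4, in which C8 stands between two nitrogens and C9, now bearing O4, is a stereocentre drawn in one configuration. Barriers from the separated molecules, in electronic energy, in the gas phase, on geometries optimised at B3LYP-D3(BJ)/def2-SVP. The barrier of this step: 11.6 kcal/mol at B3LYP-D3(BJ)/def2-SVP; 15.1 kcal/mol at ωB97M-V/def2-TZVP; the move, +3.5 kcal/mol. Of its class 56 steps are computed alike: for them that move has a median of +3.3 kcal/mol, and eight of ten lie between +2.1 kcal/mol and +4.5 kcal/mol: this step lies inside that span. A next step of this class computed alike: its barrier at B3LYP-D3(BJ)/def2-SVP plus the class's median, give or take 1.2 kcal/mol, is what to expect at ωB97M-V/def2-TZVP: it held in eight of ten or more of these steps. On this step itself 11.6 kcal/mol with the median added gives 14.9 kcal/mol, 0.2 kcal/mol from the 15.1 kcal/mol at ωB97M-V/def2-TZVP: within that allowance; without the median added the miss is 3.5 kcal/mol; this step is itself among the 56 steps counted.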